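`COC(=O)[CH:7]=[N+:5]=[N-:6].C[C:4]1=[CH:2]C1`

Two bonds have to be made in this step: C7-C2 forms and N6-C4 forms. The partners are the diazo ester `COC(=O)C=[N+]=[N-]` and the methyl-substituted cyclopropene `CC1=CC1`, and the labelled equation is `COC(=O)[CH:7]=[N+:5]=[N-:6].C[C:4]1=[CH:2]C1>>COC(=O)[C@@H:7]1[N:5]=[N:6][C@@:4]2(C)C[C@@H:2]12`. As drawn, C7 carries the ester group and a hydrogen, N6 is the terminal nitrogen with the formal negative charge, and C4 is the ring carbon that bears the methyl group. C2-C4 drops to a single bond, and so does N5-C7. In the product a five-membered ring is fused to the three-membered ring that was there from the start. At the saddle point the reacting atoms form a ring of five atoms, with the ester carbonyl group in the s-trans arrangement relative to N5-C7.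

How high is this saddle point, and what exactly does one number for it stand for? A convention is needed at this point: energies are given in electronic energy at ωB97M-V/def2-TZVP//B3LYP-D3(BJ)/def2-SVP in the gas phase, unless something else is named, and a barrier is counted from the separated molecules. Within it, the calculation finds a barrier in electronic energy above the separated molecules at ωB97M-V/def2-TZVP//B3LYP-D3(BJ)/def2-SVP in the gas phase that comes to 14.0 kcal/mol.

What does each further kind of energy make of the same stationary points? With the vibrational ground state included, one obtains a barrier in electronic energy with zero-point energy above the separated molecules at ωB97M-V/def2-TZVP//B3LYP-D3(BJ)/def2-SVP in the gas phase that comes to 15.1 kcal/mol. The thermal terms then lead to a barrier in enthalpy above the separated molecules at ωB97M-V/def2-TZVP//B3LYP-D3(BJ)/def2-SVP in the gas phase that comes to 14.6 kcal/mol. The next kind of energy brings a barrier in free energy (harmonic, 1 atm) above the separated molecules at ωB97M-V/def2-TZVP//B3LYP-D3(BJ)/def2-SVP in the gas phase that comes to 27.4 kcal/mol. As for the size of that step, going from electronic energy to free energy (harmonic, 1 atm) at B3LYP-D3(BJ)/def2-SVP in the gas phase raises the barrier, counted from the separated molecules, by 13.4 kcal/mol.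

How are the softest vibrations to be handled? In the treatment after Grimme, the entropy of every vibration is placed between that of a harmonic oscillator and that of a free rotor, closer to the rotor the softer the vibration is, while zero-point energy and enthalpy remain harmonic. With it, the computed value is a barrier in free energy (low modes after Grimme, 1 atm) above the separated molecules at ωB97M-V/def2-TZVP//B3LYP-D3(BJ)/def2-SVP in the gas phase that comes to 28.1 kcal/mol. The standard state is a further choice, and with the other one the same treatment yields a barrier in free energy (low modes after Grimme, 1 M) above the separated molecules at ωB97M-V/def2-TZVP//B3LYP-D3(BJ)/def2-SVP in the gas phase that comes to 26.2 kcal/mol. The harmonic counterpart is a barrier in free energy (harmonic, 1 M) above the separated molecules at ωB97M-V/def2-TZVP//B3LYP-D3(BJ)/def2-SVP in the gas phase that comes to 25.5 kcal/mol.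

What do other levels give on unchanged geometries? Set side by side, with the saddle point and the minima on both sides kept as optimised at B3LYP-D3(BJ)/def2-SVP, the barrier in electronic energy above the separated molecules in the gas phase comes to 10.2 kcal/mol at B3LYP-D3(BJ)/def2-SVP, 15.7 kcal/mol at M06-2X/def2-TZVP, 9.7 kcal/mol at PBE0-D3(BJ)/def2-SVP, 16.4 kcal/mol at ωB97X-D/def2-TZVP and 14.0 kcal/mol at ωB97M-V/def2-TZVP. Against the level of the geometry itself, in electronic energy in the gas phase, the change from B3LYP-D3(BJ)/def2-SVP to M06-2X/def2-TZVP//B3LYP-D3(BJ)/def2-SVP raises the barrier, counted from the separated molecules, by 5.6 kcal/mol. Likewise, in electronic energy in the gas phase, the change from B3LYP-D3(BJ)/def2-SVP to ωB97X-D/def2-TZVP//B3LYP-D3(BJ)/def2-SVP raises the barrier, counted from the separated molecules, by 6.2 kcal/mol. For the remaining functional, in electronic energy in the gas phase, the change from B3LYP-D3(BJ)/def2-SVP to PBE0-D3(BJ)/def2-SVP//B3LYP-D3(BJ)/def2-SVP moves the barrier, counted from the separated molecules, by 0.5 kcal/mol, which counts as about the same.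

What does a surrounding medium do to the barrier? For one continuum, going from the gas phase to a conductor-like polarizable continuum model of toluene at B3LYP-D3(BJ)/def2-SVP, in electronic energy, moves the barrier, counted from the separated molecules, by 0.6 kcal/mol, which counts as about the same. For the other, going from the gas phase to a conductor-like polarizable continuum model of acetonitrile at B3LYP-D3(BJ)/def2-SVP, in electronic energy, raises the barrier, counted from the separated molecules, by 1.2 kcal/mol.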